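Notes to self on this one, read from the left. Reactant end: two separate molecules, with nothing bonded between them yet. The whole step as drawn: `Clc1ccccc1/[CH:4]=[S+:1]/[O-:2].FC(F)(F)[C:3]#[CH:7]>>FC(F)(F)[C:3]1=[CH:7][C@H:4](c2ccccc2Cl)[S:1][O:2]1`. The step drawn here, read from left to right, is a 1,3-dipolar cycloaddition of a sulfine (a thiocarbonyl oxide) to an alkyne.

Left partner. C4 carries one hydrogen and a phenyl ring, and that ring has a chlorine on the carbon next to the point of attachment. C4 is double-bonded to S1, and S1 is single-bonded to O2. The formal charges are plus on S1 and minus on O2, so the chain C4, S1, O2 has three atoms and two open ends.

Right partner. C3 and C7 share a triple bond. C3 carries the trifluoromethyl group and C7 carries a hydrogen.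

Now the right-hand side. A ring of five atoms stands there, and going round it the order is C3, C7, C4, S1, O2. Two bonds form: C4-C7 joins the hydrogen-bearing alkyne carbon to the aryl-bearing carbon, and O2-C3 joins the oxygen to the carbon with the trifluoromethyl group. C4-S1 drops to a single bond. C7-C3 is drawn triple on the left and double in the ring. O2-S1 is drawn single on both sides. The formal charges are gone on the right, and C4 now holds four different groups: hydrogen, the aryl ring, S1 and C7.

The drawing leaves two things open: the place of the transition state on the path and its height. What follows is electronic energy at B3LYP-D3(BJ)/def2-SVP in the gas phase wherever nothing else is named, with each barrier counted from the complex of the two partners. Charges are IAO charges and bond orders are Wiberg bond orders in the IAO basis.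

The two bonds to watch are C4-C7 and O2-C3. 3% into the stretch of the path in which the bonds change, the electronic energy at B3LYP-D3(BJ)/def2-SVP in the gas phase stands at 7.2 kcal/mol above the complex of the two partners; C4-C7 is 2.63 Å long (bond order 0.06), O2-C3 is 2.49 Å long (0.07).

Where along that stretch does the transition state lie? The transition state lies at 38% of the stretch of the path in which the bonds change.

What do C4-C7 and O2-C3 look like at that saddle point? 38% into the stretch of the path in which the bonds change, the electronic energy at B3LYP-D3(BJ)/def2-SVP in the gas phase stands at 14.2 kcal/mol above the complex of the two partners; C4-C7 is 2.24 Å long (bond order 0.32), O2-C3 is 2.10 Å long (0.30).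

How high is the barrier to get there? The climb comes out as a barrier of 14.2 kcal/mol in electronic energy above the complex of the two partners at B3LYP-D3(BJ)/def2-SVP in the gas phase. Right beside it stands a barrier of 20.6 kcal/mol in electronic energy above the complex of the two partners at ωB97M-V/def2-TZVP//B3LYP-D3(BJ)/def2-SVP in the gas phase.

How far have the bond changes come at that saddle point? Judged by how far the bond changes have come at the transition state, 29% on average (under 40% early, over 60% late), the transition state is early; the per cent of the stretch says where it lies on the way, which is another measure. Along the path the bonds change in one stage.

Back to C4-C7 and O2-C3 once more. 97% into the stretch of the path in which the bonds change, the electronic energy at B3LYP-D3(BJ)/def2-SVP in the gas phase stands at 40.6 kcal/mol below the complex of the two partners; C4-C7 is 1.60 Å long (bond order 0.97), O2-C3 is 1.39 Å long (1.02).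

The point at 97% of that stretch is not the path's end: its energy stands 20.1 kcal/mol above the minimum at the product end of the path. The step has a reaction energy in electronic energy between the minima at the two ends of the path at B3LYP-D3(BJ)/def2-SVP in the gas phase that comes to -60.7 kcal/mol. The def2-SVP basis is too small for the bonds of oxidised sulfur. With the geometries unchanged, a better level, ωB97M-V/def2-TZVP, gives this step a reaction energy of -53.7 kcal/mol.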